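Both reactants are five-membered rings of the same build, `O=[c:4]1[o:2][c:5](-c2ccc(Cl)cc2)[n:6][s:1]1` and `O=[c:4]1[o:2][c:5](-c2ccccc2Cl)[n:6][s:1]1`. Going round the ring, S1 is bonded to C4, which also carries a carbonyl oxygen, C4 to O2, O2 to C5, C5 to N6, and N6 back to S1. An aryl group stands on C5 in each reactant, and the one difference lies inside that group: the 4-chlorophenyl member has its chlorine para to the bond to C5, the 2-chlorophenyl member ortho to it.

The reaction as drawn for the 4-chlorophenyl member is `O=[c:4]1[o:2][c:5](-c2ccc(Cl)cc2)[n:6][s:1]1>>O=[C:4]=[O:2].Clc1ccc([C:5]#[N+:6][S-:1])cc1`, and the 2-chlorophenyl member undergoes the same change with its own aryl group. C5-O2 breaks and S1-C4 breaks. C4 leaves with O2 as carbon dioxide, while C5, N6 and S1 stay joined in an open chain that carries the aryl group. The aryl group therefore sits directly on C5, an atom that loses a bond. The chlorine atom takes part in no bond that changes.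

What does moving the chlorine around the aryl ring do to the barrier? What becomes of the two breaking bonds at each transition state, and where does each reaction end?

Throughout, barriers are counted from the reactant at its lowest located minimum; unless something else is named they are given in electronic energy, in the gas phase, at ωB97M-V/def2-TZVP//B3LYP-D3(BJ)/def2-SVP. In the calculation, going from the 4-chlorophenyl member to the 2-chlorophenyl member lowers the barrier in electronic energy above the reactant at its lowest located minimum at ωB97M-V/def2-TZVP//B3LYP-D3(BJ)/def2-SVP in the gas phase by 3.7 kcal/mol, from 42.0 kcal/mol to 38.3 kcal/mol.

For the transition states, the measure of a bond's progress is its bond order: the bond orders are of Wiberg's kind, in the IAO basis, at B3LYP-D3(BJ)/def2-SVP. C5-O2 is the breaking bond at the carbon that bears the aryl group, and the one to ask about next; then comes S1-C4. Which of them has come further in each member? In the optimised structures, C5-O2 is further along than S1-C4 at the transition state of the 4-chlorophenyl member, and C5-O2 is further along than S1-C4 at the transition state of the 2-chlorophenyl member.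

How do the two members compare in these changes of bond order? The two members are about the same in the mean share of their change in bond order that the two breaking bonds have made, the share of its change in bond order that C5-O2 has made, the share of its change in bond order that S1-C4 has made and the synchronicity, all at the transition state. And where does the saddle point stand along the path? The transition state is late in both members.

The step ends at the separated products: carbon dioxide in both cases, and an open chain that keeps the chlorine where its reactant had it. The reaction energy in electronic energy between the separate, relaxed molecules of the two sides at ωB97M-V/def2-TZVP//B3LYP-D3(BJ)/def2-SVP in the gas phase for the 4-chlorophenyl member, 22.3 kcal/mol, is higher than that for the 2-chlorophenyl member, 17.9 kcal/mol.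

A second pair of barrier values can be set beside the first. The barrier in electronic energy above the reactant at its lowest located minimum at B3LYP-D3(BJ)/def2-SVP in the gas phase for the 4-chlorophenyl member, 34.2 kcal/mol, is higher than that for the 2-chlorophenyl member, 31.0 kcal/mol.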